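`CC(C)[C:9]#[N+:1][N-:7][CH:2]=[CH2:3]`

What bonds change in this step, and how far does its barrier depend on the kind of calculation? An isopropyl group sits on C9, and C9 is joined to N1 by a triple bond as drawn. N1 carries the formal positive charge and its neighbour N7 the formal negative charge. On N7 sits a vinyl group: C2, bearing one hydrogen, is attached to N7, and C3, a methylene end bearing two hydrogens, is the terminal carbon of that group. The reaction as drawn is `CC(C)[C:9]#[N+:1][N-:7][CH:2]=[CH2:3]>>CC(C)[C:9]1=[N:1][N:7]=[CH:2][CH2:3]1`. As drawn, from left to right, this step is a 1,5-electrocyclisation of an N-vinyl nitrile imine.

The reactant is an open chain of five reacting atoms, C9, N1, N7, C2 and C3, with the isopropyl group as its one branch. It holds no ring. The two ends of the chain are C9 and C3, and these two atoms become bonded: C9-C3 forms. No bond breaks as drawn, and the other drawn changes are changes of bond order. C9-N1 drops to a double bond. C2-C3 drops to a single bond. N7-C2 rises to a double bond. The isopropyl group and the hydrogens stay on the atoms that carried them in the reactant.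

What is new in the product is a five-membered ring, and no atom of it carries a formal charge. C9 now bears C3 beside the isopropyl group and N1, and C3 has become a ring methylene.

Counted from the reactant at its lowest located minimum: electronic energies, gas phase, geometries from B3LYP-D3(BJ)/def2-SVP throughout. From B3LYP-D3(BJ)/def2-SVP to ωB97M-V/def2-TZVP this step's barrier goes from 17.5 kcal/mol to 13.9 kcal/mol: by -3.6 kcal/mol. Of its class 99 steps are computed alike: for them that move has a median of -3.3 kcal/mol, and eight of ten lie between -4.6 kcal/mol and -2.9 kcal/mol: this step lies inside that span. For a next step of this class computed alike: add the class's median to the barrier at B3LYP-D3(BJ)/def2-SVP and allow for 1.3 kcal/mol: in eight of ten or more of these steps the sum lay that near the barrier at ωB97M-V/def2-TZVP. For this step the sum is 14.2 kcal/mol and the barrier at ωB97M-V/def2-TZVP 13.9 kcal/mol: 0.3 kcal/mol apart, within the allowance; taken as it is, the barrier at B3LYP-D3(BJ)/def2-SVP misses that at ωB97M-V/def2-TZVP by 3.6 kcal/mol; this step is itself among the 99 steps counted.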